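The drawn reaction, `C[C:4](=[O:10])[C:7](c1ccco1)=[C:5]=[O:3].CO[C:6]#[CH:2]>>CO[c:6]1[o:10][c:4](C)[c:7](-c2ccco2)[c:5](=[O:3])[cH:2]1`, has a methyl group on C4, a furan ring on C7 and a methoxy group on C6, while C2 bears a hydrogen atom. As drawn, from left to right, this step is a [4+2] cycloaddition of an alpha-oxoketene with an alkyne to a 4H-pyran-4-one.

Two molecules stand on the left. In the first, `C[C:4](=[O:10])[C:7](=[C:5]=[O:3])c1ccco1`, the carbon C7 bears the furan ring, attached through the ring carbon next to the furan oxygen. C7 is also bonded to two further carbons: C4, the carbon of an acetyl group with its oxygen O10, and C5, the middle carbon of the ketene unit, which carries O3. The second molecule, `[CH:2]#[C:6]OC`, is methoxyacetylene, a terminal alkyne in which a triple bond joins C6 to C2. One molecule stands on the right, `COc1cc(=O)c(-c2ccco2)c(C)o1`, and it contains a six-membered ring with one oxygen atom in it and a ketone group outside the ring oxygen's neighbours.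

Two bonds form, O10-C6 and C5-C2. The acetyl oxygen thereby becomes the ring oxygen, and the ketene carbon becomes the ketone carbon of the ring, with O3 as its oxygen. Read round from the oxygen, the ring runs O10, C6, C2, C5, C7, C4 and back to O10. No link between two atoms of the reactants is gone. In the drawing, O10-C4 drops to a single bond, and C7-C5 drops to a single bond as well. C4-C7 rises to a double bond. C6-C2, the triple bond of the alkyne, is a double bond of the ring on the product side.

One set of geometries, optimised at B3LYP-D3(BJ)/def2-SVP, serves both levels; the energies are electronic, in the gas phase; by reaction energy is meant the difference between the separate, relaxed molecules of the two sides. The reaction energy of this step is -79.2 kcal/mol at B3LYP-D3(BJ)/def2-SVP, -73.0 kcal/mol at ωB97M-V/def2-TZVP; that is a shift of +6.2 kcal/mol. In this class, with 277 steps counted, shifts run from +4.5 kcal/mol to +7.2 kcal/mol in eight cases of ten, with a median of +6.0 kcal/mol; this step, one of those counted, lies inside that span. With a further step of this class in hand, the reaction energy at ωB97M-V/def2-TZVP is estimated as the one at B3LYP-D3(BJ)/def2-SVP plus 6.0 kcal/mol; the margin is 1.5 kcal/mol (how far the span above reaches from its median); the margin tells how well the one level can stand in for the other in this class, not how accurate either is. Applied to this step, the rule turns -79.2 kcal/mol into -73.2 kcal/mol (plus 6.0 kcal/mol); the calculation at ωB97M-V/def2-TZVP has -73.0 kcal/mol; the difference, 0.2 kcal/mol, is inside the margin.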